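A: The bonds to make and break, in `CC/[C:3]([CH:7]=[CH2:6])=[CH:9]/[CH:8]=[C:4]=O>>CC[C:3]1=[CH:7][CH2:6][C:4](=O)[CH:8]=[CH:9]1`: C4-C6 forms, and nothing breaks outright. C4-C8 drops to a single bond, C9-C3 drops to a single bond and C7-C6 drops to a single bond. C8-C9 rises to a double bond and C3-C7 rises to a double bond.

B: Which atoms carry the new bond?

A: C4 is the ketene carbon, bonded to the oxygen and to C8. C6 is the methylene end of the vinyl group on C3, and C3 also bears the ethyl group.

B: What lies between those two ends?

A: The chain runs C6, C7, C3, C9, C8, C4, so bonding its two ends closes a ring. C9 and C8 carry one hydrogen each. The oxygen stays on C4 and the ethyl group stays on C3.

B: And the ring as drawn?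

A: The product has a six-membered ring with one carbonyl group and two ring double bonds.

A: The step drawn here, read from left to right, is a six-electron ring closure of a dienylketene to a cyclohexa-2,4-dienone.

B: Before any numbers, what are the terms?

A: For the energies, what follows is electronic energy at B3LYP-D3(BJ)/def2-SVP in the gas phase wherever nothing else is named, with each barrier counted from the minimum at the reactant end of the path. For the bonds, by bond order is meant the Wiberg bond order in the IAO basis.

B: That leaves the height of the climb and the state of C4-C6 at the top open. Where does the transition state lie?

A: The transition state comes at 39% of the stretch of the path in which the bonds change. Judged by how far the bond changes have come, the transition state is early.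

B: Which distance and bond order does C4-C6 have there?

A: In the calculation, at 39% of the stretch of the path in which the bonds change the electronic energy at B3LYP-D3(BJ)/def2-SVP in the gas phase is 7.0 kcal/mol above the minimum at the reactant end of the path, with C4-C6 at 2.20 Å (bond order 0.29).

B: What is the height as a barrier, and what is it at the second level?

A: The calculation gives a barrier of 7.0 kcal/mol in electronic energy above the minimum at the reactant end of the path at B3LYP-D3(BJ)/def2-SVP in the gas phase. Beside it stands a barrier of 10.8 kcal/mol in electronic energy above the minimum at the reactant end of the path at ωB97M-V/def2-TZVP//B3LYP-D3(BJ)/def2-SVP in the gas phase.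

B: What shape does the path take?

A: The path has a single stage.

B: At what point on that stretch is C4-C6 half changed?

A: C4-C6 is half changed at 55% of the stretch of the path in which the bonds change.

B: And further along the stretch, where do C4-C6 and the energy stand?

A: Along the computed path, at 96% of the stretch of the path in which the bonds change the electronic energy at B3LYP-D3(BJ)/def2-SVP in the gas phase is 20.7 kcal/mol below the minimum at the reactant end of the path, with C4-C6 at 1.64 Å (bond order 0.91). The point at 96% of that stretch is not the path's end: its energy stands 9.2 kcal/mol above the minimum at the product end of the path. The step has a -29.9 kcal/mol reaction energy in electronic energy between the minima at the two ends of the path at B3LYP-D3(BJ)/def2-SVP in the gas phase.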